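As drawn, a furan ring and a carbonyl oxygen sit on the reacting atoms of this step: `O=[C:4]1[O:3][CH2:7][CH:2]=[CH:5][C@@H:9]1c1ccoc1>>O=[C:4]=[O:3].c1cc(/[CH:9]=[CH:5]/[CH:2]=[CH2:7])co1`.

As drawn, from left to right, this step is a retro-hetero-Diels-Alder loss of carbon dioxide from a 3,6-dihydro-2-pyranone to a diene.

What sits at each reacting atom of `O=[C:4]1[O:3][CH2:7][CH:2]=[CH:5][C@@H:9]1c1ccoc1`? The six-membered ring holds C4, O3, C7, C2, C5 and C9 in that sequence. C9 carries one hydrogen and the furan ring, joined through a furan carbon that has no bond to the furan oxygen. C4 carries the carbonyl oxygen. C7 is a methylene group. C2 and C5 each carry one hydrogen and share the ring's carbon-carbon double bond.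

Which bonds break? C9-C4 breaks and C7-O3 breaks. C4 leaves with both its oxygens as carbon dioxide, `O=[C:4]=[O:3]`, and O3-C4 rises to a double bond.

What becomes of the four carbons left behind? C9-C5 rises to a double bond, C5-C2 drops to a single bond, and C2-C7 rises to a double bond. The diene `[CH2:7]=[CH:2]/[CH:5]=[CH:9]/c1ccoc1` has the furan ring on C9 and a methylene end at C7, with C9-C5 drawn trans.

Every structure stays as optimised in the gas phase; a solvent model changes the energy alone; a barrier is counted from the reactant at its lowest located minimum; all barriers rest on electronic energies from B3LYP-D3(BJ)/def2-SVP.

In the gas phase this step's barrier is 38.5 kcal/mol; in a conductor-like polarizable continuum model of acetonitrile it is 36.1 kcal/mol; that makes a shift of -2.4 kcal/mol.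

With 493 steps of this class counted, the shift of the barrier has -2.4 kcal/mol as its median and -4.2 kcal/mol to -0.8 kcal/mol as the span of eight in ten; this step is one of the counted; it lies within that span.

Where a further step of this class comes in, take 2.4 kcal/mol off the value in the gas phase, and the result estimates that step's barrier in the conductor-like model of acetonitrile; that estimate has a margin of 1.8 kcal/mol (so far does the span reach from its median); the margin takes up the spread of the shift: how near a continuum model comes to a real solvent is another matter; the margin of this class is larger than half of its median shift (1.8 kcal/mol against 2.4 kcal/mol): in eight of ten counted steps the barrier shifts the same way, by -4.2 kcal/mol at one end and -0.8 kcal/mol at the other.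

Put to this step, the rule gives 38.5 kcal/mol less 2.4 kcal/mol, or 36.1 kcal/mol: to the tenth the barrier computed in the conductor-like model of acetonitrile; the barrier in the gas phase, left as it is, lies 2.4 kcal/mol from the value computed in the conductor-like model of acetonitrile.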